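Look at the drawing of the cyclopropyl member: `C[C:5]#[N+:7][CH2-:1].C[C:8](C)=[N:2]C1CC1>>C[C:5]1=[N:7][CH2:1][N:2](C2CC2)[C:8]1(C)C`. One reactant, `[CH2-:1][N+:7]#[C:5]C`, has a methyl group on C5 and a methylene end, C1, on N7. The other, `C[C:8](C)=[N:2]C1CC1`, has two methyl groups on C8, and C8 is double-bonded to N2, which carries the cyclopropyl ring. In the second member, that reactant is `C[C:8](C)=[N:2]c1ccco1`, with a 2-furyl group on N2. Everything else in the two reactions is the same.

Two bonds form, C5-C8 and C1-N2, so a ring closes. N2 picks up one of those new bonds, which puts the changed group directly on a reacting atom. C8, the other atom of the double bond, is its neighbour and picks up the second new bond.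

That leaves three things to ask as a bench chemist. What does swapping the group on N2 do to the barrier? What happens at the new bond on N2 itself? And what happens at C5-C8, one atom further along?

For the energies in this comparison, the level is ωB97M-V/def2-TZVP//B3LYP-D3(BJ)/def2-SVP in the gas phase, the energies are given in electronic energy and a barrier is counted from the separated molecules, unless something else is named. In the calculation, from the cyclopropyl member to the 2-furyl member the barrier in electronic energy above the separated molecules at ωB97M-V/def2-TZVP//B3LYP-D3(BJ)/def2-SVP in the gas phase goes down by 3.9 kcal/mol, from 8.2 kcal/mol to 4.3 kcal/mol.

Now the two transition states, where charges are IAO charges and bond orders are Wiberg bond orders in the IAO basis, at B3LYP-D3(BJ)/def2-SVP. Begin at the nitrogen carrying the changed group: C1-N2 at the transition state of the 2-furyl member, 2.67 Å, is longer than that bond at the transition state of the cyclopropyl member, 2.38 Å. Then go to the neighbouring carbon: C5-C8 at the transition state of the 2-furyl member, 2.12 Å, is shorter than that bond at the transition state of the cyclopropyl member, 2.30 Å. Within the 2-furyl member, at the transition state of the 2-furyl member, C1-N2 is less advanced than C5-C8. Where do the two members stand on the path? The transition state is early in both members.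

Next, the charges on the reacting atoms. The optimised structures have -0.35 e on N2 at the transition state of the cyclopropyl member, and -0.37 e on N2 at the transition state of the 2-furyl member. At the far end of the new carbon-carbon bond, the charge on C5 at the transition state of the 2-furyl member, 0.08 e, is more positive than that at the transition state of the cyclopropyl member, 0.02 e. For the remaining two reacting carbons, the two members are about the same in the charge on C1 and the charge on C8, all at the transition state.

Where does the step end? Here, the reaction energy in electronic energy between the separate, relaxed molecules of the two sides at ωB97M-V/def2-TZVP//B3LYP-D3(BJ)/def2-SVP in the gas phase for the cyclopropyl member, -66.9 kcal/mol, is higher than that for the 2-furyl member, -68.3 kcal/mol. For a second reading of the two barriers, the barrier in electronic energy above the separated molecules at B3LYP-D3(BJ)/def2-SVP in the gas phase for the 2-furyl member, 3.1 kcal/mol, is lower than that for the cyclopropyl member, 6.1 kcal/mol.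

And the C1-N2 distance at the transition state, set beside the barrier?

In this pair the lower barrier in electronic energy above the separated molecules at ωB97M-V/def2-TZVP//B3LYP-D3(BJ)/def2-SVP in the gas phase goes with the longer C1-N2 distance at the transition state.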